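How high is the barrier when a copper boryl complex meets an alkene? We put the step on the board and read it before we touch any energy: `[Cu:1]<-1([B:4]2OC(C(O2)(C)C)(C)C)(<-[CH2:5]=[CH:3]1CNC1C(=O)C=C(NCC=C)C(=O)C=1)<-[C:2]1N(C(=C(N1C)C)C)C>>[Cu:1]([C@H:3](CNC1=CC(C(=CC1=O)NCC=C)=O)[CH2:5][B:4]1OC(C)(C(O1)(C)C)C)<-[C:2]1N(C)C(=C(C)N1C)C`. The step is an insertion of an alkene into a copper-boron bond that leaves copper on the inner carbon. On Cu1 we find a pinacol boryl group, attached through B4, and an alkene held side-on through C3 and C5. That alkene ends an allylamino arm on a benzoquinone ring, and the ring carries a further allylamino arm. The neural network potential OrbMol v2 gave the energies and coordinates; OrbMol v2 approximates ωB97M-V/def2-TZVPD, and a small network trained at that level on like steps corrected both geometries and energies. In the starting complex Cu1 carries a tetramethyl imidazolylidene carbene. As drawn, C5-B4 forms while Cu1-B4 and Cu1-C5 break. The end drawing shows C3 as a stereocentre carrying Cu1, the boryl-bearing methylene C5 and the aminomethyl arm, with the quinone ring untouched.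

The board still leaves us several questions. Which way round do we add copper and boron across the alkene? The direction of addition was fixed by the drawing and not chosen by the calculation, and the direction with Cu1 on C5 is not told here. Which other sites on the molecule do we test? No other reactive group of the molecule was tested. Which spin state do we assign? The complex was treated as a singlet throughout. How far apart are C5 and B4 in the transition state? The saddle-point length of C5-B4 is left out, as the method fixes it less well.

Now we follow the shape, starting at the metal. Does Cu1 loosen its hold on boron on the way up? Cu1-B4 is 2.03 Å both in the starting form and at the top of the barrier. What happens to the side-on hold? Cu1-C5 stands at 1.96 Å at the top of the barrier, against 2.00 Å in the starting form and 2.85 Å in the final form. Cu1-C3 goes from 2.08 Å through 2.03 Å at the top of the barrier to 1.96 Å. Does the carbene stay on the metal? Cu1-C2 passes from 1.97 Å through 1.91 Å at the top of the barrier to 1.93 Å. What becomes of the alkene link? At the top of the barrier C3-C5 stands at 1.47 Å; it is 1.40 Å in the starting form and 1.55 Å in the final form. Where does boron finish? In the final form C5-B4 measures 1.56 Å.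

Last, we write the energies beside the drawing. The measure is gas-phase electronic energy, from the starting form. The climb is a 6.2 kcal/mol barrier. A single initial conformer underlies the barrier. The step ends 28.6 kcal/mol below its start, which leaves a return barrier of 34.8 kcal/mol.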